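What the forecaster could see were the drawn structures, the bonds that change, the level and the medium; what it could not see was any number of the calculation. The reaction as drawn is `Fc1ccccc1[C:9]#[N+:5][S-:2].CS[C:7]#[CH:1]>>CS[c:7]1[s:2][n:5][c:9](-c2ccccc2F)[cH:1]1`. As drawn, from left to right, this step is a 1,3-dipolar cycloaddition of a nitrile sulfide to an alkyne. Partner A is `Fc1ccccc1[C:9]#[N+:5][S-:2]`, which bears S2, N5 and C9, and partner B is `[CH:1]#[C:7]SC`, which bears C1 and C7. In partner A, C9 carries the ortho-fluorophenyl group and is triply bonded to N5, and N5 is bonded to S2, with a formal positive charge on N5 and a formal negative charge on S2. In partner B, C7 carries the methylthio group and C1 is the terminal alkyne carbon, which bears a hydrogen. The drawn product holds a five-membered ring with one sulfur, one nitrogen and three carbons. The new bonds to be made are C9-C1 and S2-C7.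

The forecaster reasoned that the sulfur lone pair of the methylthio group would push electron density onto C1. It reasoned that C1 would then be the nucleophilic end of the alkyne. The forecaster judged C9 to be the electrophilic end of the dipole. S2 was expected to carry the negative charge and a soft, diffuse orbital. The natural pairing would then be C1 with C9 and C7 with S2. C9-C1 should be a forming carbon-carbon distance of ordinary length, and S2-C7 should be a longer contact with the larger sulfur. The forecaster thought the dipole a fleeting, high-energy species, and it expected the ring closure to release much energy. The transition state should then come early, with both new bonds still long. The forecaster reasoned that the free-energy barrier should consist of an electronic part plus the entropy lost when two molecules become one, and that the ortho-fluorine would add a further cost.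

The calculation starts from the path itself. The path has a single stage. The saddle point on that path carries a single imaginary frequency of 362i cm-1. Of the stretching of the two forming bonds in the imaginary mode, C9-C1 makes up 79%, and of the stretching of the two forming bonds in the imaginary mode, S2-C7 makes up 21%.

Of the two contacts, the optimised saddle point has a C9-C1 distance of 2.27 Å at the transition state. The forecast of 2.15 Å for C9-C1 was 0.12 Å too short, which counts as a hit. The sulfur contact shows an S2-C7 distance of 2.81 Å, and the forecast of 2.75 Å for S2-C7 was 0.06 Å too short, which counts as a hit. The closed ring has a C9-C1 distance of 1.44 Å at the product end of the path and an S2-C7 distance of 1.74 Å.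

The bond orders are of Wiberg's kind, in the IAO basis and the charges are IAO charges, at B3LYP-D3(BJ)/def2-SVP. How far have the bonds come? The two forming contacts show C9-C1 with a bond order of 0.25 at the transition state and S2-C7 with a bond order of 0.19. The two triple bonds of the partners show C9-N5 with a bond order of 2.13 and C1-C7 with a bond order of 2.54. C9-C1 has covered 20% of the way to its product bond order, and S2-C7 has covered 16% of the way to its product bond order. The two forming bonds have made 18% of their change in bond order on average. The blind forecast that the transition state would be early holds: the transition state is early.

The frontier orbitals come next. Partner A has the HOMO of partner A at -5.8 eV at B3LYP-D3(BJ)/def2-SVP and the LUMO of partner A at -2.1 eV at B3LYP-D3(BJ)/def2-SVP. Partner B has the HOMO of partner B at -6.2 eV at B3LYP-D3(BJ)/def2-SVP and the LUMO of partner B at -0.1 eV at B3LYP-D3(BJ)/def2-SVP. The gap from the HOMO of partner A to the LUMO of partner B at B3LYP-D3(BJ)/def2-SVP, 5.7 eV, is larger than the gap from the HOMO of partner B to the LUMO of partner A at B3LYP-D3(BJ)/def2-SVP, 4.1 eV. As for charge, partner A has given up 0.06 e of charge at the transition state, and partner B has taken up 0.06 e of charge at the transition state.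

The energies remain. What follows is free energy (harmonic, 1 atm) at ωB97M-V/def2-TZVP on geometries from B3LYP-D3(BJ)/def2-SVP in the gas phase wherever nothing else is named, with each barrier counted from the separated molecules. The electronic climb can be split into what each partner pays to distort and what the two receive from their contact. The 12.8 kcal/mol of electronic energy to distort partner A, the 6.5 kcal/mol of electronic energy to distort partner B and the electronic interaction energy of -13.8 kcal/mol between them add up to the barrier of 5.5 kcal/mol in electronic energy above the separated molecules at B3LYP-D3(BJ)/def2-SVP in the gas phase. The electronic distortion energy of partner B at B3LYP-D3(BJ)/def2-SVP in the gas phase, 6.5 kcal/mol, is smaller than that of partner A, 12.8 kcal/mol.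

The medium comes next. Going from the gas phase to the SMD (solvation model based on density) continuum model of toluene at B3LYP-D3(BJ)/def2-SVP, in electronic energy, raises the barrier, counted from the separated molecules, by 1.7 kcal/mol. Going from the gas phase to the SMD (solvation model based on density) continuum model of acetonitrile at B3LYP-D3(BJ)/def2-SVP, in electronic energy, raises the barrier, counted from the separated molecules, by 2.3 kcal/mol.

The step as a whole comes with a -70.2 kcal/mol reaction energy in free energy (harmonic, 1 atm) between the separate, relaxed molecules of the two sides at ωB97M-V/def2-TZVP//B3LYP-D3(BJ)/def2-SVP in the gas phase. The height of the free-energy barrier closes the account. Keeping the structures of the saddle point and of the minima on both sides as B3LYP-D3(BJ)/def2-SVP gave them, the barrier in free energy (harmonic, 1 atm) above the separated molecules in the gas phase is 17.9 kcal/mol at B3LYP-D3(BJ)/def2-SVP, 23.7 kcal/mol at M06-2X/6-311+G(d,p), 24.3 kcal/mol at M06-2X/def2-TZVP, 25.2 kcal/mol at ωB97X-D/def2-TZVP and 22.6 kcal/mol at ωB97M-V/def2-TZVP. The blind forecast of 22.0 kcal/mol for the barrier in free energy (harmonic, 1 atm) above the separated molecules at ωB97M-V/def2-TZVP//B3LYP-D3(BJ)/def2-SVP in the gas phase was 0.6 kcal/mol too low, which counts as a hit.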